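Let us put the reaction up on the board, so that we can list its bonds: `CC(O)(O)[CH2:6][CH2:9][C:5](C)=O>>C[CH:5]=O.CC(O)(O)[CH:6]=[CH2:9]`. C5-H6 has to form, C6-H6 and C9-C5 have to break, and C6-C9 rises to a double bond. So one chain becomes two molecules.

We read the drawing next. C5 is the carbonyl carbon, and it carries a methyl group. C6 is bonded to the carbon that bears two hydroxyl groups and a methyl group. C9 is the methylene carbon between C5 and C6. H6 leaves C6 and ends on C5, and in the reactant both of those atoms are bonded to C9.

We have one saddle point for this step, and it was optimised, along with the minima on both sides, at B3LYP-D3(BJ)/def2-SVP. At the saddle point the reacting atoms form a ring of four atoms: C6, H6, C5 and C9.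

Now we ask our questions. How high does that saddle point stand above the reactant? What does the step cost from end to end? And how far do those two numbers differ when we take those geometries to other levels?

We start with the convention: unless something else is named, an energy here is an electronic energy at B3LYP-D3(BJ)/def2-SVP in the gas phase, and a barrier is counted from the minimum at the reactant end of the path. For the height of the saddle point, the calculation gives a 78.3 kcal/mol barrier in electronic energy above the minimum at the reactant end of the path at B3LYP-D3(BJ)/def2-SVP in the gas phase. For the step from end to end, we have a reaction energy in electronic energy between the minima at the two ends of the path at B3LYP-D3(BJ)/def2-SVP in the gas phase that comes to 25.8 kcal/mol.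

Now we keep those geometries and turn to a single point at another level. The saddle point now comes out with a 78.2 kcal/mol barrier in electronic energy above the minimum at the reactant end of the path at M06-2X/def2-TZVP//B3LYP-D3(BJ)/def2-SVP in the gas phase. From end to end, we find a reaction energy in electronic energy between the minima at the two ends of the path at M06-2X/def2-TZVP//B3LYP-D3(BJ)/def2-SVP in the gas phase that comes to 27.0 kcal/mol. What is the shift? Going from B3LYP-D3(BJ)/def2-SVP to M06-2X/def2-TZVP//B3LYP-D3(BJ)/def2-SVP, in electronic energy in the gas phase, moves the barrier, counted from the minimum at the reactant end of the path, by 0.1 kcal/mol, which counts as about the same.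

Next on the board is one more level, again as a single point on those geometries. Here the saddle point carries a 78.9 kcal/mol barrier in electronic energy above the minimum at the reactant end of the path at ωB97M-V/def2-TZVP//B3LYP-D3(BJ)/def2-SVP in the gas phase. The two ends of the step are now separated by a reaction energy in electronic energy between the minima at the two ends of the path at ωB97M-V/def2-TZVP//B3LYP-D3(BJ)/def2-SVP in the gas phase that comes to 26.9 kcal/mol. And the shift for this level? Going from B3LYP-D3(BJ)/def2-SVP to ωB97M-V/def2-TZVP//B3LYP-D3(BJ)/def2-SVP, in electronic energy in the gas phase, moves the barrier, counted from the minimum at the reactant end of the path, by 0.6 kcal/mol, which counts as about the same.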